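The pyrimidine with its methyl and phenylamino groups, the imine, the nitrile and the fused ring keep every bond across this step, and start and end are drawn alike: `[cH:5]1[c:7]([C:3]([N:6]2[CH2:1]c3c(/C([C@@H](C#N)[CH2:2]2)=N/[H])c(C)nc(n3)Nc2ccccc2)=[O:4])cccc1`.

The neural network potential OrbMol v2 provided both energies and geometries.

The moving part is C3-N6, which joins the carbonyl carbon C3 to ring nitrogen N6; C3 also carries a phenyl ring through C3-C7, and N6 also holds the ring methylenes C1 and C2. The motion is a turn about the bond from carbon to nitrogen in a tertiary amide.

The forecaster reasoned that at both ends of the motion the nitrogen fed its lone pair into the carbonyl, and that twisting broke this donation, leaving N6 pyramidal and the axis stretched at the transition state. It judged that the phenyl ring already competed for the carbonyl, sat twisted at the ends and could conjugate better at the saddle point, which pointed to a lower barrier than in simple alkyl amides. It added that crowding between the phenyl and the ring methylene on its side trimmed the barrier slightly. It then reasoned that C1, attached to the pyrimidine, and C2, next to the carbon bearing the nitrile, both withdrew electrons mildly and made N6 a weaker donor. For the two ends, it saw that only the methylene facing O4 differed, and that the two methylenes were of similar size, which suggested a small gap. It noted that hydrogens on C1 could contact O4 and favour the start, weighed the polarised hydrogens on C2 and the altered dipole alignment, and committed to the end lying slightly higher.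

The calculation tests this forecast in three places: the axis, the barrier and the balance of the two ends. Geometry comes first, read at the three points in order. The side of O4 is held by C1 before the turn and by C2 after the turn. The torsion O4-C3-N6-C2 is about -155° before the turn, 64° in the transition state and about 10° after the turn. Before the turn the torsion O4-C3-N6-C1 is about 0°, at the transition state -65°, after the turn about 180°. At the transition state C1 and C2 straddle the carbonyl plane and lean toward O4. C3-N6 reads 1.44 Å at the saddle point, against 1.38 Å before the turn and 1.37 Å after the turn. On the axis at the saddle point the forecaster named 1.45 Å, which is 0.01 Å too long. Before the turn the angle sum at N6 is 355°, at the saddle point about 340°, after the turn 359°. C3-O4 is 1.21 Å before the turn, 1.21 Å at the saddle point and 1.22 Å after the turn. The group joined through C3-C7 turns as well. The departure from flat about C3-C7 is about 55° before the turn, about 0° at the saddle point and about 60° after the turn. At the transition state C3-C7 is 1.49 Å; it is 1.50 Å before the turn and 1.50 Å after the turn.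

Energy comes next. Gas-phase electronic energy is meant, counted from the first minimum, save where noted. The step climbs over a 12.7 kcal/mol barrier in electronic energy. The path started from one initial conformer. The same saddle point carries a free energy barrier of 12.8 kcal/mol at 298 K (low modes treated after Grimme) and 15.1 kcal/mol in electronic energy for the reverse step. The potential imitates ωB97M-V in def2-TZVPD. The guess for the barrier in electronic energy, 14.0 kcal/mol, proved 1.3 kcal/mol too high. The step ends 2.4 kcal/mol below its start in electronic energy. In free energy at 298 K, end minus start is -2.3 kcal/mol. On the end minus the start in electronic energy the forecaster gave 0.4 kcal/mol, which is 2.8 kcal/mol too high. Only one of the two ways over the top was calculated.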